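Let us put both reactants on the board and read them as drawn. The amino member is `C[C:3](C)([CH:9]=O)[CH:7](N)[NH2:8]`, the hydrogen member `C[C:3](C)([CH:9]=O)[CH2:7][NH2:8]`. In each, the quaternary carbon C3 carries two methyl groups, the aldehyde carbon C9 and the carbon C7, and C7 carries the amine nitrogen N8. On the product side we draw formamide, `O=[CH:9][NH2:8]`, beside an alkene: `C[C:3](C)=[CH:7]N` for the amino member, `C[C:3](C)=[CH2:7]` for the hydrogen member. Reading one side against the other, N8-C9 forms, C3-C9 breaks, C7-N8 breaks, and C3-C7 rises to a double bond. The reacting atoms C3, C7, N8 and C9 form a ring of four atoms at the transition state.

What do we change? One group on C7, an atom that gives up its bond to N8: a second amino group in one member, a hydrogen in the other. Nothing else differs.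

Before any number we write down what a forecaster said who saw the structures alone. The forecaster reasoned that C7 would take on positive character as N8 leaves it. It thought that a plain methylene carbon would give the departing nitrogen no help. In the amino member the remaining nitrogen was expected to donate its lone pair toward C7. The forecaster argued that the alkene product, with a nitrogen on the new double bond, should be stabilised as well. It also assumed, mistakenly, that the reactant with two nitrogens on one carbon would be somewhat destabilised; that arrangement normally lowers the energy, through the anomeric effect. The forecaster expected the amino member to have the lower barrier, by a clear gap.

For the energies we fix our convention: barriers are counted from the reactant as the data set optimised it on its own; unless something else is named they are given in electronic energy, in the gas phase, at B3LYP-D3/TZVP. The energies are the RGD1 data set's own, at B3LYP-D3/TZVP; the set assigned each saddle point to its reaction with a trained classifier and reports no path followed from any of them at a DFT level; bond orders and charges are ours, at B3LYP-D3(BJ)/def2-SVP on the data set's geometries. On which member comes in below: the blind forecast that the amino member would have the lower barrier holds: the barrier in electronic energy at B3LYP-D3/TZVP in the gas phase (above the reactant as the data set optimised it on its own) for the hydrogen member, 57.4 kcal/mol, is higher than that for the amino member, 41.3 kcal/mol. As for the size of the difference, the blind forecast of 8.0 kcal/mol for the gap by which the amino member would lie below the other, both barriers taken in electronic energy at B3LYP-D3/TZVP in the gas phase (above the reactant as the data set optimised it on its own), came out 8.1 kcal/mol too small. Between our two members the calculation finds that the barrier in electronic energy at B3LYP-D3/TZVP in the gas phase (above the reactant as the data set optimised it on its own) of the amino member lies 16.1 kcal/mol below that of the hydrogen member.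

Where does each step come out in energy? Here the reaction energy in electronic energy at B3LYP-D3/TZVP in the gas phase (between the molecules of the two sides, each as the data set optimised it on its own) for the hydrogen member, -0.4 kcal/mol, and that for the amino member, -0.8 kcal/mol, are about the same.

Now we look at each saddle point, with one note on the quantities: the bond orders are of Wiberg's kind, in the IAO basis and the charges are IAO charges, at B3LYP-D3(BJ)/def2-SVP on the data set's geometries. The changed group stands on C7. We ask about C7-N8 to begin with: the two members are about the same in the share of its change in bond order that C7-N8 has made and the charge on C9, all at the transition state. Next comes the new bond to nitrogen, where the share of its change in bond order that N8-C9 has made at the transition state of the amino member, 61%, is smaller than that at the transition state of the hydrogen member, 67%. For the carbon-carbon bond that breaks, the share of its change in bond order that C3-C9 has made at the transition state of the hydrogen member, 47%, is larger than that at the transition state of the amino member, 20%. Within the amino member, at the transition state of the amino member, C7-N8 is further along than C3-C9, and at the transition state of the amino member, N8-C9 and C7-N8 are about equally far along. Within the hydrogen member, at the transition state of the hydrogen member, C3-C9 is less advanced than N8-C9. On position overall, the transition state is central in both members.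

The charges on the ring atoms come next. At the substituted carbon, the charge on C7 at the transition state of the amino member, 0.13 e, is more positive than that at the transition state of the hydrogen member, -0.11 e. At the nitrogen, the charge on N8 at the transition state of the amino member, -0.51 e, is more negative than that at the transition state of the hydrogen member, -0.46 e. At the quaternary carbon, the charge on C3 at the transition state of the hydrogen member, -0.06 e, is more negative than that at the transition state of the amino member, -0.03 e.

Which of these shares goes with the barrier in our pair?

In this pair the lower barrier in electronic energy at B3LYP-D3/TZVP in the gas phase goes with the smaller share of its change in bond order that C3-C9 has made at the transition state.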